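In `C[C:1](/[CH:4]=[N:6]/c1ccco1)=[N+:7]=[N-:9]`, a methyl group and the diazo group sit on C1, one hydrogen sits on C4, and a furyl group sits on the imine nitrogen N6, joined through the furan carbon next to the ring oxygen. The step as drawn leads to `C[c:1]1[cH:4][n:6](-c2ccco2)[n:9][n:7]1`. The step drawn here, read from left to right, is a ring closure of an alpha-diazoimine to a 1,2,3-triazole.

How is the open chain built? C1 is bonded to C4, C4 is double-bonded to N6, and the diazo group joins N7 to C1 and N9 to N7. N7 carries the formal positive charge and N9 the formal negative charge.

Which bond is new? N6-N9 forms, between the imine nitrogen and the end nitrogen of the diazo group.

What becomes of the bonds of the chain? N6-C4 and C1-N7 drop to single bonds, and C4-C1 gains double-bond character.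

What stands at the end of the step? The product has a five-membered ring of C1, C4, N6, N9 and N7, and none of its atoms carries a formal charge.

All barriers rest on electronic energies from B3LYP-D3(BJ)/def2-SVP; no structure was relaxed in a solvent model: each such model acts on the gas-phase geometries as they are; as its zero a barrier has the minimum at the reactant end of the path. This step's barrier is 8.5 kcal/mol in the gas phase and 9.6 kcal/mol in a conductor-like polarizable continuum model of acetonitrile, a shift of +1.1 kcal/mol with the change of medium. With 39 steps of this class counted, a median shift of +0.8 kcal/mol is found, and a span of +0.7 kcal/mol to +1.0 kcal/mol for eight of ten; this step belongs to those counted and lies above that span. Where a further step of this class comes in, the barrier in the conductor-like model of acetonitrile is estimated as the one in the gas phase plus 0.8 kcal/mol, plus or minus 0.2 kcal/mol (so far does the span reach from its median); such a margin leaves the continuum model's own error aside. For the step at hand, 8.5 kcal/mol plus 0.8 kcal/mol gives 9.3 kcal/mol, and the calculation in the conductor-like model of acetonitrile has 9.6 kcal/mol; the two lie 0.3 kcal/mol apart, outside the margin; without the 0.8 kcal/mol of the rule the gap is 1.1 kcal/mol.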